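Which groups sit on or next to the reacting atoms in `C[N@@+:8](c1ccc(Br)cc1)([CH2:7][C:5]#[CH:6])[O-:2]>>C[N:8](c1ccc(Br)cc1)[O:2][CH:6]=[C:5]=[CH2:7]`?

As drawn, from left to right, this step is a [2,3] shift of propargylamine N-oxides to O-allenyl hydroxylamines.

On the left stands the reactant `[CH:6]#[C:5][CH2:7][N@+:8](C)([O-:2])c1ccc(Br)cc1`. Its nitrogen N8 has a formal positive charge and carries four groups: a methyl group, a bromophenyl ring with the bromine para to N8, the oxygen O2 with a formal negative charge, and the methylene carbon C7. These four different groups make N8 a stereocentre, and the drawing gives its configuration. C7 is joined to C5, and C5 is joined by a triple bond to the terminal carbon C6, which bears one hydrogen.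

What stands on the right? The product `[CH2:7]=[C:5]=[CH:6][O:2][N:8](C)c1ccc(Br)cc1` is neutral and has no formal charges. N8 is an amine nitrogen bearing the methyl group, the bromophenyl ring and O2. O2 links N8 to C6. C6, C5 and C7 form an allene: C6 bears one hydrogen, C5 bears none, and C7 is a methylene end.

Which bonds differ between the two sides? C6-O2 is a new bond, joining the oxygen to the alkyne terminus. C7-N8 breaks. C5-C7 rises to a double bond. C6-C5, a triple bond on the left, is a double bond on the right.

The geometries come from B3LYP-D3(BJ)/def2-SVP and stay the same at both levels; a reaction energy is the difference between the reactant and the product, each at its lowest located minimum; all energies are electronic energies in the gas phase.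

This step's reaction energy reads -25.9 kcal/mol at B3LYP-D3(BJ)/def2-SVP and -21.1 kcal/mol at B3LYP-D3(BJ)/def2-TZVP; that is a shift of +4.8 kcal/mol.

In this class, with 36 steps counted, the median shift is +4.8 kcal/mol and eight of ten fall between +4.1 kcal/mol and +6.2 kcal/mol; this step is among those counted and lies inside that span.

For a further step of this class, the estimate of the reaction energy at B3LYP-D3(BJ)/def2-TZVP is the value at B3LYP-D3(BJ)/def2-SVP plus 4.8 kcal/mol, usually to within 1.4 kcal/mol (how far that span reaches from its median); the margin tells how well the one level can stand in for the other in this class, not how accurate either is.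

On this step -25.9 kcal/mol plus 4.8 kcal/mol gives -21.1 kcal/mol, which is the value computed at B3LYP-D3(BJ)/def2-TZVP to the tenth; taken over unchanged, the value at B3LYP-D3(BJ)/def2-SVP would lie 4.8 kcal/mol from the one at B3LYP-D3(BJ)/def2-TZVP.

How often such an estimate holds was counted on some computed cases of the class; for further cases it may hold less often.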